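`CO[CH:6]=[CH2:9].O=[N+]([O-])c1cccc([C:5](=[O:1])[O:3][OH:10])c1>>CO[C@@H:6]1[CH2:9][O:10]1.O=[N+]([O-])c1cccc([C:5]([OH:1])=[O:3])c1`

`FC(F)(F)[CH:6]=[CH2:9].O=[N+]([O-])c1cccc([C:5](=[O:1])[O:3][OH:10])c1>>FC(F)(F)[C@H:6]1[CH2:9][O:10]1.O=[N+]([O-])c1cccc([C:5]([OH:1])=[O:3])c1`

As drawn, from left to right, either reaction is an epoxidation of an alkene by a peracid (the Prilezhaev reaction).

The methoxy member and the trifluoromethyl member share one oxidant, the peracid `[O:1]=[C:5]([O:3][OH:10])c1cccc([N+](=O)[O-])c1`. Its benzene ring bears a nitro group meta to the peroxy acid group, in which C5 carries the carbonyl oxygen O1 and the peroxide oxygen O3; O3 is joined to O10, and O10 bears H10. Each member's alkene has a double bond between C6 and C9, and C9 is a methylene end.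

The bond changes are common to both reactions. O10 passes from the peracid to the alkene: C9-O10 and C6-O10 form, and O10-O3 breaks. H10 passes from O10 to O1: the O10-H10 bond breaks and H10-O1 forms. Within the acid group, C5-O1 drops to a single bond and O3-C5 rises to a double bond. C9-C6 drops to a single bond.

The one group that differs stands on C6. In the methoxy member, the alkene is `[CH2:9]=[CH:6]OC`, with the group bound through its oxygen. In the trifluoromethyl member, the alkene is `[CH2:9]=[CH:6]C(F)(F)F`, with the group bound through its carbon. Either group therefore sits directly on an atom that gains a bond, and C9, next to it, bears no such group.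

The products of the methoxy member are the epoxide `CO[C@@H:6]1[CH2:9][O:10]1` and the acid `O=C(O)c1cccc([N+](=O)[O-])c1`. The trifluoromethyl member gives the epoxide `FC(F)(F)[C@H:6]1[CH2:9][O:10]1` and the same acid. Each epoxide is a three-membered ring of two carbons and one oxygen. Its ring atoms are C6, C9 and O10, with the varied group on C6.

Which barrier is the lower is said only for gaps over 1.0 kcal/mol; a barrier means, for both members, the height above the separated molecules; the energies in both media rest on the geometries optimised in the gas phase; the numbers compared are electronic energies at B3LYP-D3(BJ)/def2-SVP.

In the gas phase, the methoxy member has a barrier of 6.7 kcal/mol and the trifluoromethyl member one of 16.5 kcal/mol; the methoxy member's is the lower by 9.8 kcal/mol.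

The methoxy member comes to a barrier of 5.6 kcal/mol in a conductor-like polarizable continuum model of acetonitrile, the trifluoromethyl member to one of 14.9 kcal/mol; the gap is 9.3 kcal/mol, and the lower barrier is the methoxy member's.

Going from the gas phase to the conductor-like model of acetonitrile, the barrier of the methoxy member moves by -1.1 kcal/mol, that of the trifluoromethyl member by -1.6 kcal/mol; the gap, the trifluoromethyl member's barrier less the methoxy member's, goes from +9.8 kcal/mol to +9.3 kcal/mol: a move of 0.5 kcal/mol.

For the 539 pairs counted in this class, which 397 reactions make up, a single barrier moves by a median of 1.7 kcal/mol, the gap of a pair by a median of 0.5 kcal/mol, signs left aside; eight of ten gaps stay within 1.3 kcal/mol; the order that is called in the gas phase, in 380 pairs, stands in the conductor-like model of acetonitrile in 320, is turned round in 3 and is too close to call in 57; this pair is among those counted.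

As for a further pair of this class, take the gap in the gas phase as the estimate of the gap in the conductor-like model of acetonitrile, usually to within 1.3 kcal/mol; a single barrier is another matter: its median move, 1.7 kcal/mol, is at least twice the gap's, 0.5 kcal/mol; these numbers leave aside how near the continuum model comes to the truth.

The gap of this pair moves by 0.5 kcal/mol, which lies within the 1.3 kcal/mol that covers eight cases of ten; the methoxy member has the lower barrier in the gas phase and in the conductor-like model of acetonitrile alike: the order holds.

How often such an estimate holds was counted on some computed cases of the class; for further cases it may hold less often.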